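Question: for the step `C=[C:8]1O[CH:2]=[C:6](C)[N:7]1N>>C=[C:8]1O[CH:2]1/[C:6](C)=[N:7]/N`, what has to happen at the reacting atoms, and what barrier does the calculation assign to it?

The bond to be made is C8-C2 and the bond to be broken is N7-C8. The class of this step gathers steps that start from one molecule, drawn from two public data sets and recomputed at one level, in each of which, as here, a carbon-carbon bond forms, a carbon-nitrogen bond breaks, a carbon-nitrogen single bond becomes a double bond and a carbon-carbon double bond becomes a single bond. The sorting looks at the changing bonds and at which of them share an atom, at nothing beyond in the molecule; the members hold up to 10 non-hydrogen atoms.

The reactant is a five-membered ring of C8, the ring oxygen, C2, C6 and N7. C8 stands between the ring oxygen and N7 and carries an exocyclic methylene group. C2 bears one hydrogen and is doubly bonded to C6, which carries a methyl group. N7 carries an amino group in addition to its two ring bonds. C8 and C2 are both bonded to the ring oxygen, and the new bond joins them across the five-membered ring. At the saddle point the reacting atoms C8, C2, C6 and N7 form a ring of four atoms. N7-C6 rises to a double bond and C6-C2 drops to a single bond. The product contains a new three-membered ring of C8, the oxygen and C2. Outside this ring, C2 bears C6, which has its methyl group and a double bond to N7, and N7 bears the amino group.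

Measured from the minimum at the reactant end of the path, the two barriers share one level, B3LYP-D3(BJ)/def2-SVP in the gas phase, which also gave geometries and harmonic frequencies; in this class one molecule passes through the saddle point. The zero-point energy is the vibrational energy left at absolute zero; the saddle point's share less the starting point's is added to the electronic barrier. In electronic energy the barrier is 77.8 kcal/mol, with zero-point energy 75.0 kcal/mol: this step's correction comes to -2.8 kcal/mol. 194 steps of the class are counted: their median correction is -2.3 kcal/mol, and four of five run from -3.1 kcal/mol to -1.6 kcal/mol; this step's correction lies inside that range. A margin of 0.8 kcal/mol around the electronic barrier less 2.3 kcal/mol took in at least four in five of these steps: keep it for a further step. The rule's answer for this step is 75.5 kcal/mol, the calculated barrier 75.0 kcal/mol; they part by 0.5 kcal/mol: inside the margin.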